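The problem as it is set concerns the rearrangement `[H]/N=[C:2](/C)[C:3](=O)[N:7]=[C:8]=C>>[H]/N=[C:2](/C)[C:8](=C)[N:7]=[C:3]=O`, in which one molecule gives one molecule. On the convention of the answer: the level is B3LYP-D3/TZVP in the gas phase and the energies are given in electronic energy, unless something else is named; a barrier is counted from the reactant as the data set optimised it on its own. Bond orders and charges are ours, at B3LYP-D3(BJ)/def2-SVP on the geometries of the RGD1 data set; the energies are that set's own, at B3LYP-D3/TZVP; the set assigned the saddle point to this reaction with a trained classifier, and it reports no path followed from it at a DFT level. How high is the barrier, and what is the reaction energy?

The solution begins with the drawn structures. In the reactant, the imine carbon C2, which carries a methyl group, is bonded to the carbonyl carbon C3. That carbon is bonded to N7, and N7 is double-bonded to C8, the middle carbon of a cumulated unit with a terminal methylene group. In the product, C2 sits on C8, and N7, C3 and the oxygen make up a cumulated unit of their own. Two bonds are therefore exchanged: C8-C2 forms and C2-C3 breaks. N7 is bonded to both C3 and C8 on each side of the equation. The reacting atoms C2, C3, N7 and C8 form a ring of four atoms at the transition state, and the group at C2 changes its partner from one neighbour of N7 to the other.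

What would one expect of such a saddle point from the structures alone? The forecaster reasoned that a plain four-centre shift of a carbon group would be costly. It thought that an in-plane lone pair on N7 could feed the bond to C3, while an in-plane orbital on C8 could accept the migrating carbon, so that the usual orbital-symmetry penalty would be avoided. The forecaster argued that the imine bond at C2 could stabilise partial charge of either sign on that carbon, and that the methyl group would add some further stabilisation. The forecaster judged that the product would be the more stable side, and that this should make the transition state early. The breaking bond was therefore expected to be stretched only moderately, and the forming contact was expected to be somewhat longer than the breaking one.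

The geometry comes first among the questions. The calculation places C8-C2 at 1.75 Å and C2-C3 at 1.76 Å at the transition state. On the forming bond: the forecast of 2.15 Å for C8-C2 is 0.40 Å longer than the calculated value. On the breaking bond: the forecast of 2.05 Å for C2-C3 is 0.29 Å longer than the calculated value.

The second question is how far each bond has changed in electronic terms. On the definitions used: charges are IAO charges and bond orders are Wiberg bond orders in the IAO basis, at B3LYP-D3(BJ)/def2-SVP on the data set's geometries. The calculation gives a C8-C2 bond order of 0.57 at the transition state and a C2-C3 bond order of 0.58. Set against the values on the two sides, C8-C2 has made 59% of its change in bond order, and C2-C3 has made 35% of its change in bond order. On the position as a whole: the saddle point is central. The two bonds to the bridging nitrogen are also of interest in this picture, and the calculation gives an N7-C3 bond order of 1.26 at the transition state and a C8-N7 bond order of 1.39.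

The third question is the height of the barrier. For this four-membered arrangement the calculation gives a 63.8 kcal/mol barrier in electronic energy at B3LYP-D3/TZVP in the gas phase (above the reactant as the data set optimised it on its own). On the barrier: the blind forecast of 31.0 kcal/mol for the barrier in electronic energy at B3LYP-D3/TZVP in the gas phase (above the reactant as the data set optimised it on its own) lies 32.8 kcal/mol under the calculated value.

The last question is the balance between the two sides. The calculation gives a reaction energy in electronic energy at B3LYP-D3/TZVP in the gas phase (between the molecules of the two sides, each as the data set optimised it on its own) that comes to -25.9 kcal/mol. For the back reaction it gives a reverse barrier of 89.7 kcal/mol in electronic energy at B3LYP-D3/TZVP in the gas phase (above the product as the data set optimised it on its own).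

Answer: a barrier of 63.8 kcal/mol in electronic energy at B3LYP-D3/TZVP in the gas phase (above the reactant as the data set optimised it on its own); a reaction energy of -25.9 kcal/mol in electronic energy at B3LYP-D3/TZVP in the gas phase (between the molecules of the two sides, each as the data set optimised it on its own).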